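Look at the drawing and read off the groups at the reacting atoms: `C/[N+:2]([CH2-:6])=[CH:5]/C#N.CO[C:7](C)=[CH2:3]>>CO[C@@:7]1(C)[C@@H:5](C#N)[N:2](C)[CH2:6][CH2:3]1`.

As drawn, from left to right, this step is a 1,3-dipolar cycloaddition of an azomethine ylide to an alkene.

What do you see on the ylide? Its middle atom, N2, carries the positive charge and a methyl group. One end, C6, is a methylene carbon with the negative charge. The other end, C5, holds one hydrogen and a cyano group.

And the alkene? C3 is a methylene end with two hydrogens, while C7 carries a methoxy group and a methyl group.

Which atoms meet? C5 bonds to C7 and C6 bonds to C3, giving you two new bonds, C5-C7 and C6-C3. C7-C3 drops to a single bond, and so does N2-C5.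

What do you have in the product? You have a five-membered ring with N2 as its one nitrogen, and neither formal charge remains. C5 and C7 are neighbouring stereocentres in that ring.

The zero of every barrier is the separated molecules; no structure was relaxed in a solvent model: each such model acts on the gas-phase geometries as they are; every barrier here is an electronic energy at B3LYP-D3(BJ)/def2-SVP.

This step has a barrier of 5.1 kcal/mol in the gas phase and one of 6.1 kcal/mol in a conductor-like polarizable continuum model of toluene; that makes a shift of +1.0 kcal/mol.

Among the steps counted for the class, 112 in all, this change of medium moves the barrier by +1.3 kcal/mol in the median; +1.0 kcal/mol to +1.9 kcal/mol covers eight of ten steps; this step, itself counted, lies at the lower edge of that span.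

When a further step of the class is taken up, its barrier in the gas phase plus 1.3 kcal/mol stands for the one in the conductor-like model of toluene, in most cases within 0.6 kcal/mol (so far does the span reach from its median); no error of a continuum model is in that margin, only the spread of the shift.

Taking this step as the case, 5.1 kcal/mol plus 1.3 kcal/mol is 6.4 kcal/mol; the barrier computed in the conductor-like model of toluene is 6.1 kcal/mol; the gap, 0.3 kcal/mol, lies inside the margin; the barrier in the gas phase, left as it is, lies 1.0 kcal/mol from the value computed in the conductor-like model of toluene.

How often such an estimate holds was counted on some computed cases of the class; for further cases it may hold less often.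

The path computed for this step runs through the endo saddle point. Endo and exo go by the alkene's methyl group here, and not by its ether group.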